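`C/[N+:8]([CH2-:6])=[CH:5]\c1ccccc1.C[C:2]#[C:3]Br`

A ring of five atoms is where the bonds change. Three of them, C5, N8 and C6, come from `C/[N+:8]([CH2-:6])=[CH:5]\c1ccccc1`; the other two, C2 and C3, come from `C[C:2]#[C:3]Br`. C5 bears the phenyl group, C6 is a methylene end and N8 carries a methyl group. Along the triple bond, C2 bears a methyl group and C3 bears the bromine.

How can the two molecules meet? C5 and C6 each take one carbon of the triple bond, and two pairings exist. In the bromo-bearing carbon at substituted carbon path, C5-C3 and C6-C2 form: `C/[N+:8]([CH2-:6])=[CH:5]\c1ccccc1.C[C:2]#[C:3]Br>>C[N:8]1[CH2:6][C:2](C)=[C:3](Br)[C@H:5]1c1ccccc1`. This gives `C[C:2]1=[C:3](Br)[C@@H:5](c2ccccc2)[N:8](C)[CH2:6]1`, where the bromine-bearing C3 is joined to the phenyl-bearing C5.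

In the bromo-bearing carbon at unsubstituted carbon path, C5-C2 and C6-C3 form: `C/[N+:8]([CH2-:6])=[CH:5]\c1ccccc1.C[C:2]#[C:3]Br>>C[N:8]1[CH2:6][C:3](Br)=[C:2](C)[C@@H:5]1c1ccccc1`. This gives `C[C:2]1=[C:3](Br)[CH2:6][N:8](C)[C@H:5]1c1ccccc1`, where the bromine-bearing C3 is joined to the methylene carbon C6. Both rings hold N8 between C5 and C6, and both hold a double bond between C2 and C3. They differ in where the methyl group and the bromine stand on that double bond. On either path, C5-N8 drops to a single bond.

The fork leaves three questions open. How far have the new bonds come at each transition state? How high is each barrier? What sets the two transition states apart?

The first question needs a convention, and the charges further down share it: charges are IAO charges and bond orders are Wiberg bond orders in the IAO basis, at B3LYP-D3(BJ)/def2-SVP. Now take the pairing of C5 with C3. Its optimised structure has C5-C3 at 2.60 Å and C6-C2 at 2.57 Å at the transition state of the bromo-bearing carbon at substituted carbon path. How do these two new bonds compare in progress? In the calculation, at the transition state of the bromo-bearing carbon at substituted carbon path, C6-C2 and C5-C3 are about equally far along.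

Now take the pairing of C5 with C2, where the calculation finds that C6-C3 at the transition state of the bromo-bearing carbon at unsubstituted carbon path, 2.48 Å, is shorter than C5-C2, 2.72 Å. Where do the two saddle points stand along their paths? Here, the transition state is early in both paths.

That settles the geometry, and the second question turns to energy. Both paths start from the same two molecules, and one convention serves them: the setting, unless another is named: electronic energy, ωB97M-V/def2-TZVP//B3LYP-D3(BJ)/def2-SVP, the gas phase, with a barrier measured from the separated molecules. With that zero in place, the computed result is that the barrier in electronic energy above the separated molecules at ωB97M-V/def2-TZVP//B3LYP-D3(BJ)/def2-SVP in the gas phase on the bromo-bearing carbon at unsubstituted carbon path, -0.7 kcal/mol, and that on the bromo-bearing carbon at substituted carbon path, -0.2 kcal/mol, are about the same. Stated as a single gap, the barrier in electronic energy above the separated molecules at ωB97M-V/def2-TZVP//B3LYP-D3(BJ)/def2-SVP in the gas phase of the bromo-bearing carbon at substituted carbon path and that of the bromo-bearing carbon at unsubstituted carbon path lie 0.5 kcal/mol apart, which counts as about the same. Set against each other, the bromo-bearing carbon at unsubstituted carbon path and the bromo-bearing carbon at substituted carbon path lie too close to name a winner.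

What about the two rings at the end of the paths? For these products, the reaction energy in electronic energy between the separate, relaxed molecules of the two sides at ωB97M-V/def2-TZVP//B3LYP-D3(BJ)/def2-SVP in the gas phase on the bromo-bearing carbon at unsubstituted carbon path, -96.3 kcal/mol, and that on the bromo-bearing carbon at substituted carbon path, -95.7 kcal/mol, are about the same.

The third question goes back to the transition states, and the charges on the ring atoms can be set side by side. Start with the phenyl-bearing carbon, where the charge on C5 at the transition state of the bromo-bearing carbon at unsubstituted carbon path, -0.15 e, and that at the transition state of the bromo-bearing carbon at substituted carbon path, -0.13 e, are about the same. Then comes the methylene end, where the charge on C6 at the transition state of the bromo-bearing carbon at unsubstituted carbon path, -0.27 e, is more positive than that at the transition state of the bromo-bearing carbon at substituted carbon path, -0.30 e.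

The two carbons of the former triple bond remain. The pairing of C5 with C3 has C3 with a charge of -0.24 e at the transition state of the bromo-bearing carbon at substituted carbon path and C2 with a charge of -0.07 e. Turning to the pairing of C5 with C2, the saddle point has C3 with a charge of -0.23 e at the transition state of the bromo-bearing carbon at unsubstituted carbon path and C2 with a charge of -0.06 e.

One last comparison uses the method that produced the geometries: the barrier in electronic energy above the separated molecules at B3LYP-D3(BJ)/def2-SVP in the gas phase on the bromo-bearing carbon at substituted carbon path, -2.1 kcal/mol, is higher than that on the bromo-bearing carbon at unsubstituted carbon path, -3.2 kcal/mol.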